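In `C[C:1](N)=[C:2]=N.C[N:8](C)[CH3:3]>>[H]/N=[C:2](\[C:1](C)(N)[N:8](C)C)[CH3:3]`, what actually happens to the atoms, and how high is the barrier?

Good question, so let us take it slowly and start at the reactant end, with the two partners as drawn. On one side stands `C[C:1](N)=[C:2]=N`. Its C1 carries a methyl group and an amino group and is double-bonded to C2, and C2 is double-bonded in turn to a terminal nitrogen that bears one hydrogen. On the other side stands `C[N:8](C)[CH3:3]`, a nitrogen, N8, with three methyl groups, and the one that matters here is labelled C3.

Now set these beside the product, `[H]/N=[C:2](\[C:1](C)(N)[N:8](C)C)[CH3:3]`. N8 sits on C1 and has kept two of its methyl groups. C3 sits on C2. C1 now carries four groups: its methyl group, its amino group, N8 and C2. Reading the two sides against each other, two bonds form, N8-C1 and C3-C2, and one breaks, C3-N8, while C1-C2 drops to a single bond. The carbon-nitrogen double bond at C2 is drawn on both sides. At the transition state the reacting atoms form a ring of four atoms. Trace it with your finger: C3 to N8, N8 to C1, C1 to C2, and C2 back to C3.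

Two questions are open. Where along the path does the transition state lie? And do the bonds change together or one after the other?

To follow the path we need two conventions. What follows is electronic energy at B3LYP-D3(BJ)/def2-SVP in the gas phase wherever nothing else is named, with each barrier counted from the complex of the two partners. Also, by bond order is meant the Wiberg bond order in the IAO basis.

Look at three distances as we go: from C3 to C2, from N8 to C1, and from C3 to N8. The entries for C3-C2 and N8-C1 belong to the bonds that form, and the entry for C3-N8 belongs to the bond that breaks. Here is our opening place on the path: at 1% of the stretch of the path in which the bonds change the electronic energy at B3LYP-D3(BJ)/def2-SVP in the gas phase is 43.5 kcal/mol above the complex of the two partners, with C3-C2 at 2.94 Å (bond order 0.01), N8-C1 at 2.43 Å (0.13), C3-N8 at 1.45 Å (1.01).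

Now go on to the top of the climb, and read the same three distances and the same three bond orders again, one by one. There, at 62% of that stretch the energy is 72.7 kcal/mol, with C3-C2 at 2.47 Å (bond order 0.33), N8-C1 at 1.52 Å (0.87), C3-N8 at 1.94 Å (0.51).

The point at 62% of that stretch is not the path's end: its energy stands 102.9 kcal/mol above the minimum at the product end of the path. For the whole step the calculation gives a reaction energy in electronic energy between the minima at the two ends of the path at B3LYP-D3(BJ)/def2-SVP in the gas phase that comes to -30.2 kcal/mol.

So where does the transition state lie? The transition state lies at 62% of the stretch of the path in which the bonds change. Judged by how far the bond changes have come, the transition state is central.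

And how high is the barrier you asked about? The climb to the transition state comes out as a barrier of 72.7 kcal/mol in electronic energy above the complex of the two partners at B3LYP-D3(BJ)/def2-SVP in the gas phase. Beside it stands a barrier of 72.6 kcal/mol in electronic energy above the complex of the two partners at ωB97M-V/def2-TZVP//B3LYP-D3(BJ)/def2-SVP in the gas phase.

That brings us to the second question, on how the bonds share the work. Along the path C3-N8 lags behind N8-C1, and along the path N8-C1 changes before C3-C2. The path runs in two stages through a single transition state, with no minimum between them.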